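`c1ccc([CH2:3]/[CH:7]=[CH:9]\[CH:4]=[CH2:8])cc1>>c1ccc(/[CH:3]=[CH:7]/[CH:9]=[CH:4]\[CH3:8])cc1`

`Cl[CH2:3]/[CH:7]=[CH:9]\[CH:4]=[CH2:8]>>Cl/[CH:3]=[CH:7]/[CH:9]=[CH:4]\[CH3:8]`

One class holds both reactions shown: taken from left to right as drawn, either one is a [1,5]-sigmatropic hydrogen shift.

The phenyl member and the chloro member share one five-carbon chain, running C3, C7, C9, C4, C8, and in each of them one hydrogen, H3, changes its carbon. On the left-hand side of each reaction stands an open-chain molecule with two double bonds in the chain: C3 is a saturated carbon at one end, holding H3, and C8 is a methylene end. On the right-hand side stands an open-chain molecule, again with two double bonds in the chain, with C8 as a methyl end and C3 as an alkene carbon.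

Between the two sides, H3-C3 breaks and H3-C8 forms. C3-C7 rises to a double bond and C9-C4 rises to a double bond. C7-C9 drops to a single bond and C4-C8 drops to a single bond.

The one group changed from one member to the other is the substituent on C3: a phenyl ring in the phenyl member, a chlorine atom in the chloro member. On both sides it sits directly on C3, an atom whose bonds change: on the left-hand side on the carbon holding H3, on the right-hand side on one carbon of the C3-C7 double bond. C8, the carbon holding H3 on the right-hand side, lies at the opposite end of the chain from the group.

The four numbers rest on the structures optimised at B3LYP-D3(BJ)/def2-SVP; a reaction energy is, for both members, the difference between the reactant and the product, each at its lowest located minimum, left-hand side subtracted from right-hand side; reaction energies are ranked with their signs, the more negative being the lower, and not ranked at 1.0 kcal/mol or less apart; gas phase and electronic energy are common to the four reaction energies.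

The phenyl member has a reaction energy of -7.4 kcal/mol at B3LYP-D3(BJ)/def2-SVP, the chloro member one of -3.3 kcal/mol; the two differ by 4.1 kcal/mol, with the phenyl member the lower.

At B3LYP-D3(BJ)/def2-TZVP, -6.8 kcal/mol is computed as the reaction energy of the phenyl member, -2.2 kcal/mol as that of the chloro member, so that the phenyl member lies 4.6 kcal/mol lower.

The difference, the chloro member's reaction energy less the phenyl member's, is itself a reaction energy: that of a formal exchange, the chloro member's reaction run forwards and the phenyl member's run backwards.

The shifts from B3LYP-D3(BJ)/def2-SVP to B3LYP-D3(BJ)/def2-TZVP are +0.6 kcal/mol (the phenyl member) and +1.1 kcal/mol (the chloro member); that takes the difference from +4.1 kcal/mol to +4.6 kcal/mol: a change of 0.5 kcal/mol.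

From 105 reactions of this class 146 pairs were formed and counted: the median shift of a reaction energy is 0.4 kcal/mol in size, the median change of a difference 0.3 kcal/mol; eight in ten differences change by 0.6 kcal/mol or less; for the 81 pairs that can be ranked at B3LYP-D3(BJ)/def2-SVP, the ranking at B3LYP-D3(BJ)/def2-TZVP is the same in 66, reversed in none and too close to call in 15; that count includes this pair.

If a further pair from the class is to be judged, the difference at B3LYP-D3(BJ)/def2-SVP is kept as the estimate at B3LYP-D3(BJ)/def2-TZVP, with 0.6 kcal/mol either way covering eight cases out of ten; the lower member stays the lower in 66 of 81 pairs that can be ranked; one reaction energy alone shifts by 0.4 kcal/mol in the median, more than the 0.3 kcal/mol of a difference but short of double; whether either level is right in itself, these counts do not say.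

For this pair the rule is off by 0.5 kcal/mol, a miss within the 0.6 kcal/mol that covers eight pairs in ten; the phenyl member stays the lower member, at B3LYP-D3(BJ)/def2-SVP and at B3LYP-D3(BJ)/def2-TZVP.

How often such an estimate holds was counted on some computed cases of the class; for further cases it may hold less often.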